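Two bonds to make in `[CH:7]#[N+:1][NH-:6].CCO[C:8]#[CH:2]>>CCO[c:8]1[cH:7][n:1][nH:6][cH:2]1`: C7-C8 and N6-C2. As drawn, from left to right, this step is a 1,3-dipolar cycloaddition of a nitrile imine to an alkyne. Nothing on the list of changes breaks outright: the other two changes are C7-N1 and C8-C2, both drawn as triple bonds on the left, and both end up as bonds of the new ring.

Take the nitrile imine. It is a chain of three heavy atoms, C7, N1 and N6. C7 is the carbon end and bears one hydrogen, with its triple bond running to N1. N1 is the middle atom, carries the formal plus charge and bears no hydrogen. N6 is the nitrogen end, bears one hydrogen and carries the formal minus charge. Neither end has a substituent beyond that one hydrogen.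

The alkyne is ethoxyethyne, and C8 and C2 are the two carbons of its triple bond. C8 bears the ethoxy oxygen and no hydrogen. C2 is the terminal carbon and bears one hydrogen. The ethyl part of the ethoxy group has no bond on the list of changes.

The pairing as drawn joins the carbon end of the nitrile imine to the oxygen-bearing carbon, C7 to C8, and its nitrogen end to the terminal carbon, N6 to C2.

The product is an uncharged five-membered ring of C8, C7, N1, N6 and C2. C8 now bears the ethoxy group as a ring substituent, and C7, N6 and C2 each keep their hydrogen.

Gas phase, electronic energies, barriers from the separated molecules; the geometries come from B3LYP-D3(BJ)/def2-SVP. This step's barrier is 11.6 kcal/mol at B3LYP/def2-SVP and 7.3 kcal/mol at B3LYP-D3(BJ)/def2-SVP: it moves by -4.3 kcal/mol. The 103 steps of its class computed alike show -5.8 kcal/mol in the median for that change, eight of ten between -7.5 kcal/mol and -4.8 kcal/mol: this step lies over the upper end of that span. A next step of this class computed alike: its barrier at B3LYP/def2-SVP plus the class's median, give or take 1.7 kcal/mol, is what to expect at B3LYP-D3(BJ)/def2-SVP: it held in eight of ten or more of these steps. Tried on this step: 5.8 kcal/mol expected, 7.3 kcal/mol found at B3LYP-D3(BJ)/def2-SVP: off by 1.5 kcal/mol, inside the allowance.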